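The forecaster could see the structures and the list of bonds that change, but it could see no number of the calculation. The reaction as drawn is `C[C@@H]1[C@@H:3]2[CH2:5][CH2:4][CH2:2][C@H:9]12>>C[C@H]([CH:3]=[CH2:5])/[CH:9]=[CH:2]\[CH3:4]`. In the reactant a three-membered ring, made of C9, C3 and the carbon that bears the methyl group, shares the C9-C3 bond with a five-membered ring of C9, C3, C5, C4 and C2. Three bonds break, C2-H2, C9-C3 and C4-C5, and one forms, C4-H2, so that H2 passes from C2 to C4. C9-C2 rises to a double bond and C5-C3 rises to a double bond. C4 ends as a methyl group, C3 and C5 end as a vinyl group, and the carbon that bears the original methyl group stays between the two double bonds of an open chain.

The forecaster pictured H2, C2, C9, C3, C5 and C4 as a six-membered cyclic array, with the bent C9-C3 bond playing the part of a pi bond. It reasoned that the step would demand energy, because three bonds would be partly broken at once and the hydrogen would be shuttled between two carbons with no heteroatom to assist. The forecaster argued that opening the three-membered ring and gaining two stable alkenes would lower the cost. From this balance the forecaster inferred a single figure for the barrier. The forecaster assumed a roughly symmetric transfer of hydrogen between the two carbons, and it expected C2-H2 to be clearly stretched at the transition state. The forecaster thought that C9-C3 would lengthen strongly because the bent ring bond was already weak. The forecaster judged bond making and bond breaking to be comparably advanced, so the transition state should be central.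

The height of the path comes next. What follows is electronic energy at ωB97M-V/def2-TZVP on geometries from B3LYP-D3(BJ)/def2-SVP in the gas phase wherever nothing else is named, with each barrier counted from the minimum at the reactant end of the path. This path has a barrier in electronic energy above the minimum at the reactant end of the path at ωB97M-V/def2-TZVP//B3LYP-D3(BJ)/def2-SVP in the gas phase that comes to 95.4 kcal/mol. The blind forecast of 55.0 kcal/mol for the barrier in electronic energy above the minimum at the reactant end of the path at ωB97M-V/def2-TZVP//B3LYP-D3(BJ)/def2-SVP in the gas phase came out 40.4 kcal/mol too low. For the whole step, the calculation gives a reaction energy in electronic energy between the minima at the two ends of the path at ωB97M-V/def2-TZVP//B3LYP-D3(BJ)/def2-SVP in the gas phase that comes to 13.9 kcal/mol.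

Now the hydrogen. C2 holds H2 with a C2-H2 distance of 1.10 Å at the reactant end of the path, and the optimised structure of the saddle point has a C2-H2 distance of 1.22 Å at the transition state. The forecast of 1.35 Å for C2-H2 came out 0.13 Å too long. On the receiving side, the arriving hydrogen stands at a C4-H2 distance of 1.53 Å, and the finished methyl group has a C4-H2 distance of 1.10 Å at the product end of the path. The transfer is less symmetric than the forecaster assumed, with H2 still nearer to C2 than to C4 at the transition state.

The ring bonds come next. The bond shared by the two rings has a C9-C3 distance of 1.52 Å at the reactant end of the path and a C9-C3 distance of 2.18 Å at the transition state. The forecast of 2.10 Å for C9-C3 came out 0.08 Å too short, which counts as a hit. In the five-membered ring, the other carbon-carbon bond that breaks has a C4-C5 distance of 1.55 Å at the reactant end of the path and a C4-C5 distance of 2.45 Å at the transition state. C4-C5 at the transition state, 2.45 Å, is longer than C9-C3, 2.18 Å.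

The remaining question concerns the look of the transition state. By bond order is meant the Wiberg bond order in the IAO basis, by charge the IAO charge, at B3LYP-D3(BJ)/def2-SVP. The three bonds that break carry C2-H2 with a bond order of 0.59 at the transition state, C9-C3 with a bond order of 0.26 and C4-C5 with a bond order of 0.29. The bond that forms appears as C4-H2 with a bond order of 0.30, and the remaining two changing bonds appear as C9-C2 with a bond order of 1.35 and C5-C3 with a bond order of 1.65. The atom in transit carries 0.12 e on H2 at the reactant end of the path and 0.22 e on H2 at the transition state. The path runs in one stage. For the two ring bonds, C9-C3 has made 73% of its change in bond order at the transition state, and C4-C5 has made 71% of its change in bond order. For the hydrogen, C2-H2 has made 38% of its change in bond order, and C4-H2 has made 31% of its change in bond order. Bond breaking, chiefly in the ring bonds, runs ahead of the making of C4-H2, whereas the forecaster had judged making and breaking to be comparably advanced. The four forming and breaking bonds have made 53% of their change in bond order on average. The blind forecast that the transition state would be central holds: this is a central transition state.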